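Let us begin with what the forecaster could see: the drawn structures and the bonds that change. Every number of the calculation stays hidden from it. We put the same drawing on the board: `COc1ccc([C:5](=[O:8])[CH:10]=[C:9]=[O:3])cc1.C[C:2]#[CH:6]>>COc1ccc(-[c:5]2[o:8][c:2](C)[cH:6][c:9](=[O:3])[cH:10]2)cc1`.

As drawn, from left to right, this step is a [4+2] cycloaddition of an alpha-oxoketene with an alkyne to a 4H-pyran-4-one.

Partner A is `COc1ccc([C:5](=[O:8])[CH:10]=[C:9]=[O:3])cc1`, which bears O3, C5, O8, C9 and C10, and partner B is `[CH:6]#[C:2]C`, which bears C2 and C6.

Let us read the drawing slowly. In partner A, C5 carries the methoxyphenyl ring and the carbonyl oxygen O8, and C10 links C5 to the ketene carbon C9, which carries O3. In partner B, C2 carries the methyl group and C6 carries the hydrogen at the end of the triple bond. Two bonds form, O8-C2 and C9-C6. In the same step C5-C10 gains double-bond character, while O8-C5 and C10-C9 drop to single bonds and C2-C6 drops from a triple to a double bond. The product carries a six-membered ring with one oxygen in it. That ring joins four atoms of partner A, namely O8, C5, C10 and C9, to two atoms of partner B, namely C2 and C6. The methyl group ends up on C2, next to O8, and C6 keeps its hydrogen, next to C9.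

What do we want to know from here? How long are the two new contacts at the top of the climb, where on the path does that top stand, and how high is it?

The forecaster reasoned that C9 would be the most electrophilic site of partner A. It reasoned that C6 would be the more nucleophilic end of partner B because the methyl group on C2 would push electron density toward C6. The forecaster pictured C9-C6 as the tighter contact at the transition state. O8-C2 should still be long there, with O8 doing little more than touching an incipient cationic carbon. The forecaster argued that trading a ketene and a triple bond for a conjugated ring should release a great deal of energy. The transition state should therefore stand early on the path. The forecaster judged the height of the barrier by setting a reactive partner A against an unactivated partner B.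

Let us keep that sketch on the board and turn to the calculation. The structure at the top of the path has a single imaginary frequency of 422i cm-1. We take the carbon-carbon contact to begin with, and the optimised structure has a C9-C6 distance of 1.99 Å at the transition state. The forecast of 2.05 Å for C9-C6 is 0.06 Å longer than the calculated value and counts as a hit. Across the ring from it we find an O8-C2 distance of 2.33 Å. The forecast of 2.65 Å for O8-C2 is 0.32 Å longer than the calculated value. For scale we set down a C9-C6 distance of 1.47 Å at the product end of the path and an O8-C2 distance of 1.36 Å.

Next we ask how much bonding those contacts carry. Bond orders are Wiberg bond orders in the IAO basis, at B3LYP-D3(BJ)/def2-SVP. The saddle point has a C9-C6 bond order of 0.39 at the transition state and an O8-C2 bond order of 0.12. The framework of partner A has moved as well, with a C5-C10 bond order of 1.20, an O8-C5 bond order of 1.59 and a C10-C9 bond order of 1.44. We also note a C2-C6 bond order of 2.44 and a C9-O3 bond order of 1.89. C9-C6 has made 36% of its change in bond order, and O8-C2 has made 12% of its change in bond order. The two forming bonds have made 24% of their change in bond order on average.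

Where on the path, then, does this structure stand? The blind forecast that the transition state would be early holds: this is an early transition state. At the transition state, C9-C6 is further along than O8-C2, and C9-C6 makes up 81% of the stretching of the two forming bonds in the imaginary mode. Along the path C9-C6 changes before O8-C2. Along the path the bonds change in one stage, with a synchronicity of 0.48 at the transition state.

Now we write the orbitals of the two partners on the board. Among the frontier levels, the gap from the HOMO of partner B to the LUMO of partner A at B3LYP-D3(BJ)/def2-SVP, 5.7 eV, is smaller than the gap from the HOMO of partner A to the LUMO of partner B at B3LYP-D3(BJ)/def2-SVP, 7.7 eV.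

That leaves the energy of the climb. Barriers are counted from the separated molecules; unless something else is named they are given in electronic energy, in the gas phase, at ωB97M-V/def2-TZVP//B3LYP-D3(BJ)/def2-SVP. The step as a whole comes with a reaction energy in electronic energy between the separate, relaxed molecules of the two sides at ωB97M-V/def2-TZVP//B3LYP-D3(BJ)/def2-SVP in the gas phase that comes to -57.0 kcal/mol. At the saddle point each partner pays for its change of shape, and the electronic distortion energy of partner B at B3LYP-D3(BJ)/def2-SVP in the gas phase, 9.0 kcal/mol, is smaller than that of partner A, 19.0 kcal/mol. The 19.0 kcal/mol of electronic energy to distort partner A, the 9.0 kcal/mol of electronic energy to distort partner B and the electronic interaction energy of -15.3 kcal/mol between them add up to the barrier of 12.7 kcal/mol in electronic energy above the separated molecules at B3LYP-D3(BJ)/def2-SVP in the gas phase. The climb we quote for this step is a barrier in electronic energy above the separated molecules at ωB97M-V/def2-TZVP//B3LYP-D3(BJ)/def2-SVP in the gas phase that comes to 20.4 kcal/mol. The blind forecast of 24.0 kcal/mol for the barrier in electronic energy above the separated molecules at ωB97M-V/def2-TZVP//B3LYP-D3(BJ)/def2-SVP in the gas phase lies 3.6 kcal/mol over the calculated value.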